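Let us begin with what stands on the board: `c1ccc([CH:3]=[N+:9]=[N-:4])cc1.COC(=O)OC[C:1]#[CH:6]>>COC(=O)OC[C:1]1=[CH:6][N:4]=[N:9][C@H:3]1c1ccccc1`. In the first molecule, C3 carries a phenyl ring and one hydrogen and is joined to N9, and N4 sits at the end of the chain. In the second, C6 is the terminal alkyne carbon with its hydrogen, and C1 carries a methylene group that leads through oxygen into the methyl carbonate. The step drawn here, read from left to right, is a 1,3-dipolar cycloaddition of a diazo compound to an alkyne. We can read the new connections straight off the drawing: C3-C1 forms and N4-C6 forms. The product ring has five atoms, namely C1, C6, N4, N9 and C3, and C3 keeps its phenyl ring.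

How high should the climb be, and how far down should the step go? The forecaster reasoned that the carbonate would exert only a mild pull from one methylene away. It expected the phenyl group to make the diazo unit softer and more reactive. A moderately facile addition should follow from these two points. For the overall step, the forecaster reasoned that two pi bonds would be exchanged for two sigma bonds. It expected a clearly exothermic reaction. The forecaster thought that losing the diazo unit and closing the ring would temper the release.

Now we need numbers. The setting, unless another is named: electronic energy, ωB97M-V/def2-TZVP//B3LYP-D3(BJ)/def2-SVP, the gas phase, with a barrier measured from the separated molecules. On the board we write a barrier of 14.3 kcal/mol above the separated molecules, in electronic energy at ωB97M-V/def2-TZVP//B3LYP-D3(BJ)/def2-SVP in the gas phase. As to the climb, the blind forecast of 13.5 kcal/mol for the barrier in electronic energy above the separated molecules at ωB97M-V/def2-TZVP//B3LYP-D3(BJ)/def2-SVP in the gas phase turned out 0.8 kcal/mol too low, which counts as a hit.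

Next we hold the geometries still and vary the level. With the saddle point and the minima on both sides kept as optimised at B3LYP-D3(BJ)/def2-SVP, the barrier in electronic energy above the separated molecules in the gas phase comes to 9.7 kcal/mol at B3LYP-D3(BJ)/def2-SVP, 13.5 kcal/mol at B3LYP-D3(BJ)/def2-TZVP, 12.8 kcal/mol at PBE0-D3(BJ)/def2-TZVP, 14.3 kcal/mol at ωB97X-D/6-311+G(d,p) and 14.3 kcal/mol at ωB97M-V/def2-TZVP. Let us take the shifts one at a time, starting with the functional of the geometry. Set against B3LYP-D3(BJ)/def2-SVP, B3LYP-D3(BJ)/def2-TZVP//B3LYP-D3(BJ)/def2-SVP raises the barrier, counted from the separated molecules, by 3.8 kcal/mol; both barriers are in electronic energy in the gas phase. Two other levels remain on our list. Set against B3LYP-D3(BJ)/def2-SVP, PBE0-D3(BJ)/def2-TZVP//B3LYP-D3(BJ)/def2-SVP raises the barrier, counted from the separated molecules, by 3.1 kcal/mol; both barriers are in electronic energy in the gas phase. Set against B3LYP-D3(BJ)/def2-SVP, ωB97X-D/6-311+G(d,p)//B3LYP-D3(BJ)/def2-SVP raises the barrier, counted from the separated molecules, by 4.6 kcal/mol; both barriers are in electronic energy in the gas phase.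

We finish where the step leads. The path shows a reaction energy that comes to -45.5 kcal/mol between the minima at the two ends of the path, in electronic energy at B3LYP-D3(BJ)/def2-SVP in the gas phase. We also write down a reaction energy that comes to -50.0 kcal/mol between the minima at the two ends of the path, in electronic energy at ωB97M-V/def2-TZVP//B3LYP-D3(BJ)/def2-SVP in the gas phase. The calculation adds a reaction energy that comes to -56.9 kcal/mol between the separate, relaxed molecules of the two sides, in electronic energy at ωB97M-V/def2-TZVP//B3LYP-D3(BJ)/def2-SVP in the gas phase. The blind forecast of -41.0 kcal/mol for the reaction energy in electronic energy between the separate, relaxed molecules of the two sides at ωB97M-V/def2-TZVP//B3LYP-D3(BJ)/def2-SVP in the gas phase turned out 15.9 kcal/mol too high.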